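`O=[C:7]([CH:9]=[N+:5]=[N-:6])[CH2:2]Cc1ccoc1`

The diazo ketone on the left holds its reacting atoms in one short stretch of chain. C7 is a carbonyl carbon with two carbon neighbours, C9 and C2. C9 bears one hydrogen and the diazo group, in which N5, bonded to C9, has the formal positive charge and the terminal N6 the formal negative charge. C2 is a methylene carbon, and its other neighbour is a second methylene group, which carries a furan ring. That ring has five atoms, one of them oxygen, and it is attached through a carbon with no bond to the oxygen. The step as drawn is `O=[C:7]([CH:9]=[N+:5]=[N-:6])[CH2:2]Cc1ccoc1>>[N:6]#[N:5].O=[C:7]=[CH:9][CH2:2]Cc1ccoc1`. As drawn, from left to right, this step is a Wolff rearrangement. On the right stand two molecules: dinitrogen, `[N:6]#[N:5]`, and the ketene `O=[C:7]=[CH:9][CH2:2]Cc1ccoc1`. C2-C9 is the new bond, and C2-C7 is gone. C9-N5 breaks, and N5 and N6 leave as the dinitrogen molecule, where N5-N6, drawn double in the diazo group, is a triple bond. C7-C9 rises to a double bond, and C7 is the middle carbon of the ketene, doubly bonded to both its oxygen and C9. The product side carries no formal charges. All energies are electronic energies in the gas phase; a reaction energy is the difference between the separate, relaxed molecules of the two sides; the two levels differ in how the energy is computed, not in the structures: the geometries are those of B3LYP-D3(BJ)/def2-SVP. From B3LYP-D3(BJ)/def2-SVP to ωB97M-V/def2-TZVP this step's reaction energy goes from -20.7 kcal/mol to -32.1 kcal/mol, a shift of -11.4 kcal/mol. For this class (110 counted steps), the shift has a median of -11.2 kcal/mol, eight of ten from -12.1 kcal/mol to -10.9 kcal/mol; among those counted, this step lies inside that span. For a further step in this class, the estimate of the reaction energy at ωB97M-V/def2-TZVP is the value at B3LYP-D3(BJ)/def2-SVP less 11.2 kcal/mol, with a margin of 0.9 kcal/mol (how far that span reaches from its median); such a margin covers the move from one level to the other and says nothing of the error left at the second. Worked on this step, -20.7 kcal/mol less 11.2 kcal/mol makes -31.9 kcal/mol; the calculation at ωB97M-V/def2-TZVP has -32.1 kcal/mol; the difference, 0.2 kcal/mol, is inside the margin.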